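`CC1(C)C[C@H:5]2[N:7]=[N:6][C@:4]1(C)[N:1]=[N:8]2>>CC1(C)C[CH:5]=[N:7][N:6]=[C:4]1C.[N:8]#[N:1]`

`CN(C)C(=O)[C@]1(C)C[C@@H:5]2[N:7]=[N:6][C@@:4]1(C)[N:1]=[N:8]2>>CN(C)C(=O)[C@]1(C)C[CH:5]=[N:7][N:6]=[C:4]1C.[N:8]#[N:1]`

The two reactions drawn here belong to one class: read from left to right, each is a retro-Diels-Alder loss of dinitrogen from the bridged adduct of an azine and an alkene or allene.

What stays the same in both reactions is the reacting core. Each reactant is a bridged bicycle with bridgeheads C4 and C5, joined by three bridges of two atoms each: the nitrogen pair N1 and N8, the nitrogen pair N6 and N7, and a carbon bridge made up of a methylene group and a quaternary carbon. Each nitrogen pair is drawn with a double bond. C4 carries a methyl group and C5 a hydrogen. The bond changes are common to the two members: C4-N1 and N8-C5 break, and no connection appears between atoms that were unbonded. N1-N8 rises to a triple bond, and this pair leaves as dinitrogen. In the remaining nitrogen bridge, N7-N6 drops to a single bond, while C4-N6 and C5-N7 each rise to a double bond. The other product is a six-membered cyclic azine, its ring made up of C4, N6, N7, C5, the methylene carbon and the quaternary carbon.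

The two members differ at the quaternary carbon, which is bonded directly to C4 and reaches C5 through the methylene group. In the methyl member this carbon bears two methyl groups. In the dimethylcarbamoyl member it bears one methyl group and one dimethylcarbamoyl group, attached through its carbonyl carbon. The changed group thus stands on an atom that neither gains nor loses a bond, next to C4, which loses its bond to N1.

The zero of both barriers is the reactant at its lowest located minimum; each structure is the one optimised in the gas phase, with the solvent model added by a single-point calculation; the kind of energy and the level stay the same throughout: electronic energy, at B3LYP-D3(BJ)/def2-SVP; a gap is called only where it is larger than 1.0 kcal/mol.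

For the methyl member the barrier in the gas phase is 9.8 kcal/mol, for the dimethylcarbamoyl member it is 9.5 kcal/mol; with 0.3 kcal/mol between the two, the barriers are too close to call.

The methyl member comes to a barrier of 9.8 kcal/mol in a conductor-like polarizable continuum model of toluene, the dimethylcarbamoyl member to one of 11.0 kcal/mol; between the two lies a gap of 1.2 kcal/mol, the methyl member being the lower.

With the change of medium the methyl member's barrier moves by 0.0 kcal/mol and the dimethylcarbamoyl member's by +1.5 kcal/mol; the gap, the dimethylcarbamoyl member's barrier less the methyl member's, goes from -0.3 kcal/mol to +1.2 kcal/mol: a move of 1.5 kcal/mol.

Over 416 counted pairs, made of 385 reactions of this class, by size, the median move is 1.0 kcal/mol for a barrier and 0.1 kcal/mol for a gap, and eight gaps of ten move by 0.2 kcal/mol or less; of the 71 pairs with a called gap in the gas phase the order is the same in the conductor-like model of toluene for 58, the other way round for none and too close to call for 13; the class's count takes in this pair too.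

Where a further pair of the class comes in, the gap in the gas phase carries over to the conductor-like model of toluene as it is, within 0.2 kcal/mol in eight cases of ten; a barrier by itself moves by 1.0 kcal/mol in the median, at least twice as far as a gap (0.1 kcal/mol); these numbers are on the change of medium alone, not on how true the continuum model is.

This pair's own move of the gap, 1.5 kcal/mol, lies beyond the 0.2 kcal/mol that covers eight cases of ten; in the gas phase the two are too close to call; in the conductor-like model of toluene the methyl member has the lower barrier.

How often such an estimate holds was counted on some computed cases of the class; for further cases it may hold less often.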